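In the reaction `O=[N+]([O-])c1ccc([C@H:4]2[CH:6]=[C:2](C(F)(F)F)[O:9]2)cc1>>O=[N+]([O-])c1ccc(/[CH:4]=[CH:6]/[C:2](C(F)(F)F)=[O:9])cc1`, C4 carries one hydrogen and a phenyl ring with a nitro group para to the point of attachment, C2 carries a trifluoromethyl group, and C6, the atom between them, carries one hydrogen. As drawn, from left to right, this step is a four-electron ring opening of a 2H-oxete. The reactant is a four-membered ring of C4, C6, C2 and O9, drawn with a double bond between C6 and C2, with O9 joining C2 to the saturated carbon C4. C4 is a stereocentre with its configuration drawn. The product is an open chain, a trifluoromethyl ketone whose carbonyl carbon is C2 and whose carbonyl oxygen is O9. The O9-C4 bond breaks, and it is the one bond that does so. O9-C2 rises to a double bond. C6-C4 rises to a double bond, drawn trans: the nitrophenyl ring on C4 and the ketone carbon C2 on C6 stand on opposite sides of it. C2-C6 drops to a single bond. In the product, C4 is an alkene carbon and no stereocentre. Every structure stays as optimised in the gas phase; a solvent model changes the energy alone; barriers are told in electronic energy, at B3LYP-D3(BJ)/def2-SVP; as its zero a barrier has the reactant at its lowest located minimum. In the gas phase this step's barrier is 17.5 kcal/mol; in a conductor-like polarizable continuum model of toluene it is 16.6 kcal/mol: a change of -0.9 kcal/mol. Looking at all 318 counted steps of this class, the median shift of the barrier is -0.9 kcal/mol; eight of ten lie between -1.3 kcal/mol and -0.4 kcal/mol; this step is one of the counted; it lies within that span. As for a further step of this class, the barrier in the conductor-like model of toluene is estimated as the one in the gas phase less 0.9 kcal/mol, plus or minus 0.5 kcal/mol, the span's greatest distance from the median; the margin tells how well the one medium's barrier can stand in for the other's, nothing on the continuum model's accuracy; with 0.5 kcal/mol of margin on 0.9 kcal/mol, eight cases of ten share the sign of the shift, while its size runs from -1.3 kcal/mol to -0.4 kcal/mol. For the step at hand, 17.5 kcal/mol less 0.9 kcal/mol gives 16.6 kcal/mol, the very value computed in the conductor-like model of toluene, to the tenth; without the 0.9 kcal/mol of the rule the gap is 0.9 kcal/mol.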